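`COC(=O)[N:8]=[N+:7]=[N-:9].C1COC(C[C:5]#[CH:3])O1`

Let us start with what stands on the reacting atoms. In the chain of three nitrogens, N8 carries the ester group, N7 sits in the middle and N9 is the free end. At the triple bond, C3 carries a hydrogen, and C5 carries a methylene that leads to the dioxolane ring. As drawn, the step runs `COC(=O)[N:8]=[N+:7]=[N-:9].C1COC(C[C:5]#[CH:3])O1>>COC(=O)[n:8]1[n:7][n:9][c:5](CC2OCCO2)[cH:3]1`.

Reading across the arrow, N8-C3 forms and N9-C5 forms in the same step. The nitrogen with the ester group ends up bonded to the carbon with the hydrogen. The product is drawn as a five-membered ring of three nitrogens and two carbons.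

The step drawn here, read from left to right, is a 1,3-dipolar cycloaddition of an azide to an alkyne.

How high is the climb to the saddle point? And what becomes of that height when we change the kind of energy, or the level, while the structures stay put? We need a convention before we can write any height on the board: unless something else is named, an energy here is an electronic energy at ωB97M-V/def2-TZVP on geometries from B3LYP-D3(BJ)/def2-SVP in the gas phase and a barrier is counted from the separated molecules. On that footing the step has a 21.0 kcal/mol barrier at ωB97M-V/def2-TZVP//B3LYP-D3(BJ)/def2-SVP in the gas phase, in electronic energy, above the separated molecules.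

Now we keep the saddle point and change the kind of energy, one term at a time. Zero-point energy is the vibrational energy that molecules retain at absolute zero. With that term the step has a 21.3 kcal/mol barrier at ωB97M-V/def2-TZVP//B3LYP-D3(BJ)/def2-SVP in the gas phase, in electronic energy with zero-point energy, above the separated molecules. Enthalpy brings us to a 21.3 kcal/mol barrier at ωB97M-V/def2-TZVP//B3LYP-D3(BJ)/def2-SVP in the gas phase, in enthalpy, above the separated molecules. Free energy comes next, and the harmonic treatment places the step at a 31.8 kcal/mol barrier at ωB97M-V/def2-TZVP//B3LYP-D3(BJ)/def2-SVP in the gas phase, in free energy (harmonic, 1 atm), above the separated molecules. The low modes can be handled another way, and that gives a 34.0 kcal/mol barrier at ωB97M-V/def2-TZVP//B3LYP-D3(BJ)/def2-SVP in the gas phase, in free energy (low modes after Grimme, 1 atm), above the separated molecules. Then we change the standard state, and the harmonic treatment gives a 29.9 kcal/mol barrier at ωB97M-V/def2-TZVP//B3LYP-D3(BJ)/def2-SVP in the gas phase, in free energy (harmonic, 1 M), above the separated molecules. The Grimme treatment of the low modes at that standard state gives a 32.1 kcal/mol barrier at ωB97M-V/def2-TZVP//B3LYP-D3(BJ)/def2-SVP in the gas phase, in free energy (low modes after Grimme, 1 M), above the separated molecules.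

Let us go back to the bare electronic energy and take up the other question: what do other levels give on these same geometries? Level after level on the same structures (the saddle point and the minima on both sides, from B3LYP-D3(BJ)/def2-SVP), the barrier in electronic energy above the separated molecules in the gas phase reads 14.4 kcal/mol at B3LYP-D3(BJ)/def2-SVP, 19.1 kcal/mol at M06-2X/6-31G(d), 22.7 kcal/mol at ωB97X-D/def2-TZVP and 21.0 kcal/mol at ωB97M-V/def2-TZVP. Measured against the geometry's own level, going from B3LYP-D3(BJ)/def2-SVP to M06-2X/6-31G(d)//B3LYP-D3(BJ)/def2-SVP, in electronic energy in the gas phase, raises the barrier, counted from the separated molecules, by 4.7 kcal/mol. For the second comparison on the board, going from B3LYP-D3(BJ)/def2-SVP to ωB97X-D/def2-TZVP//B3LYP-D3(BJ)/def2-SVP, in electronic energy in the gas phase, raises the barrier, counted from the separated molecules, by 8.3 kcal/mol.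

Where does the step lead? The step has a reaction energy of -59.5 kcal/mol at B3LYP-D3(BJ)/def2-SVP in the gas phase, in electronic energy, between the minima at the two ends of the path. The path shows a reaction energy of -60.6 kcal/mol at ωB97M-V/def2-TZVP//B3LYP-D3(BJ)/def2-SVP in the gas phase, in electronic energy, between the minima at the two ends of the path.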